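Which bonds have to be made and broken, and between which labelled atoms, in `N[C@@H:1]([CH:2]=O)[C@@H:4](O)[CH:3]=O>>N/[CH:1]=[CH:4]/O.O=[CH:3][CH:2]=O`, and how high is the barrier of this step? Sorted by what happens to the bonds, this step stands with steps that start from one molecule, from two public data sets, recomputed at one level, in which likewise a carbon-carbon bond forms, two carbon-carbon bonds break and a carbon-carbon single bond becomes a double bond. For the class it counts which bonds change and which of them share an atom, nothing else in the molecule; no member has more than 10 non-hydrogen atoms. The reactant `N[C@@H:1]([CH:2]=O)[C@@H:4](O)[CH:3]=O` is an open chain of four carbons, linked in the order C2, C1, C4, C3, with an aldehyde group at each end. C2 and C3 are the two aldehyde carbons. C1 bears an amino group and one hydrogen, C4 bears a hydroxyl group and one hydrogen, and both of these inner carbons are stereocentres. The new bond is C3-C2, and it joins the two ends of the chain. C4-C3 breaks, and C1-C2 breaks. C4-C1, the central single bond of the chain, rises to a double bond. One molecule gives two. C2 and C3 make up `O=CC=O`, glyoxal, in which the two aldehyde groups are bonded to each other. C1 and C4 make up `N/[CH:1]=[CH:4]/O`, where C1 now bears the amino group and one hydrogen, C4 the hydroxyl group and one hydrogen, and the two groups are drawn trans across the double bond. At the saddle point the reacting atoms form a ring of four atoms. In this class one molecule passes through the saddle point; level, geometries and harmonic frequencies: B3LYP-D3(BJ)/def2-SVP, gas phase; both barriers count from the minimum at the reactant end of the path. To the electronic barrier is added the change in zero-point energy, the energy that a molecule's vibrations keep even at absolute zero. This step's barrier goes from 66.7 kcal/mol in electronic energy to 64.2 kcal/mol with zero-point energy: by -2.5 kcal/mol. Among 406 steps of this class the correction runs from -3.8 kcal/mol to -2.0 kcal/mol in four cases of five, with -2.8 kcal/mol as its median; the step told here lies inside that range. With only the electronic barrier of a further step in hand: take off 2.8 kcal/mol, keep 1.0 kcal/mol as margin; at least four of five counted steps lay inside. For this step the median correction gives 63.9 kcal/mol, the computed barrier 64.2 kcal/mol: a gap of 0.3 kcal/mol, inside the margin.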